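Start with the drawing: `CO[CH:9]=[CH2:3].O=[N+]([O-])c1ccc([C:8](=[O:4])[O:6][OH:5])cc1>>CO[C@H:9]1[CH2:3][O:5]1.O=[N+]([O-])c1ccc([C:8]([OH:4])=[O:6])cc1`. On the left, C9 carries a methoxy group through its oxygen and holds one hydrogen, while C3 is a bare methylene end, and a double bond joins the two carbons. The partner has a benzene ring with a nitro group opposite the carbon that leads to C8. C8 holds O4 as a carbonyl oxygen and O6 as a single-bonded oxygen, and the chain runs on through O6 to O5 and H5.

Now compare the two sides. C3-O5 and C9-O5 form, closing a three-membered ring of C3, C9 and O5. O5-O6 and O5-H5 break, and H5-O4 forms. C3-C9 drops to a single bond, C8-O4 drops to a single bond, and O6-C8 rises to a double bond. The step drawn here, read from left to right, is an epoxidation of an alkene by a peracid (the Prilezhaev reaction).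

The saddle point and the minima on both sides were optimised at B3LYP-D3(BJ)/def2-SVP, and every other level is a single point on that set of structures. What barrier does each level give for this one saddle point? How far does each stand from the barrier of the level that found the structures?

What follows is electronic energy at B3LYP-D3(BJ)/def2-SVP in the gas phase wherever nothing else is named, with each barrier counted from the separated molecules. The starting entry is a barrier in electronic energy above the separated molecules at B3LYP-D3(BJ)/def2-SVP in the gas phase that comes to 6.8 kcal/mol. We take the other levels one functional after another, and within a functional one basis set after another. First comes a barrier in electronic energy above the separated molecules at B3LYP/def2-SVP//B3LYP-D3(BJ)/def2-SVP in the gas phase that comes to 10.7 kcal/mol. Next comes a barrier in electronic energy above the separated molecules at PBE0-D3(BJ)/def2-SVP//B3LYP-D3(BJ)/def2-SVP in the gas phase that comes to 10.7 kcal/mol. The third entry is a barrier in electronic energy above the separated molecules at ωB97X-D/def2-SVP//B3LYP-D3(BJ)/def2-SVP in the gas phase that comes to 16.4 kcal/mol. Its partner on the other basis set is a barrier in electronic energy above the separated molecules at ωB97X-D/def2-TZVP//B3LYP-D3(BJ)/def2-SVP in the gas phase that comes to 17.8 kcal/mol. The series closes with a barrier in electronic energy above the separated molecules at ωB97M-V/def2-TZVP//B3LYP-D3(BJ)/def2-SVP in the gas phase that comes to 18.4 kcal/mol.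

Now the reaction energies, in the same order. The calculation starts from a reaction energy of -48.4 kcal/mol in electronic energy between the separate, relaxed molecules of the two sides at B3LYP-D3(BJ)/def2-SVP in the gas phase. Then stands a reaction energy of -49.0 kcal/mol in electronic energy between the separate, relaxed molecules of the two sides at B3LYP/def2-SVP//B3LYP-D3(BJ)/def2-SVP in the gas phase. Beside it comes a reaction energy of -53.7 kcal/mol in electronic energy between the separate, relaxed molecules of the two sides at PBE0-D3(BJ)/def2-SVP//B3LYP-D3(BJ)/def2-SVP in the gas phase. The next entry is a reaction energy of -54.2 kcal/mol in electronic energy between the separate, relaxed molecules of the two sides at ωB97X-D/def2-SVP//B3LYP-D3(BJ)/def2-SVP in the gas phase. After that we have a reaction energy of -51.3 kcal/mol in electronic energy between the separate, relaxed molecules of the two sides at ωB97X-D/def2-TZVP//B3LYP-D3(BJ)/def2-SVP in the gas phase. The series closes with a reaction energy of -50.6 kcal/mol in electronic energy between the separate, relaxed molecules of the two sides at ωB97M-V/def2-TZVP//B3LYP-D3(BJ)/def2-SVP in the gas phase.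

Back to the barrier, with each level set beside the one that found the structures. In electronic energy in the gas phase, the change from B3LYP-D3(BJ)/def2-SVP to B3LYP/def2-SVP//B3LYP-D3(BJ)/def2-SVP raises the barrier, counted from the separated molecules, by 3.9 kcal/mol. Next, in electronic energy in the gas phase, the change from B3LYP-D3(BJ)/def2-SVP to PBE0-D3(BJ)/def2-SVP//B3LYP-D3(BJ)/def2-SVP raises the barrier, counted from the separated molecules, by 3.9 kcal/mol. For the third level, in electronic energy in the gas phase, the change from B3LYP-D3(BJ)/def2-SVP to ωB97X-D/def2-SVP//B3LYP-D3(BJ)/def2-SVP raises the barrier, counted from the separated molecules, by 9.6 kcal/mol. On the other basis set, in electronic energy in the gas phase, the change from B3LYP-D3(BJ)/def2-SVP to ωB97X-D/def2-TZVP//B3LYP-D3(BJ)/def2-SVP raises the barrier, counted from the separated molecules, by 11.0 kcal/mol. Finally, in electronic energy in the gas phase, the change from B3LYP-D3(BJ)/def2-SVP to ωB97M-V/def2-TZVP//B3LYP-D3(BJ)/def2-SVP raises the barrier, counted from the separated molecules, by 11.6 kcal/mol.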